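In `N[CH:5]=[O:4].N/[CH:7]=[CH:8]/O>>N[C@H:5]1[O:4][C@H:7](N)[CH:8]1O`, an amino group sits on C5, a second amino group on C7 and a hydroxyl group on C8, and each of these three carbons also carries one hydrogen.

What changes in this step is this: a carbon-carbon bond forms, a carbon-oxygen bond forms, a carbon-carbon double bond becomes a single bond and a carbon-oxygen double bond becomes a single bond; the class of this step holds steps that start from two molecules, taken from a public data set and computed anew, that share one pattern of such changes with it. In the steps of one class the same bonds change and the same ones share an atom; the members have at most 10 non-hydrogen atoms.

The molecule holding C5 is formamide, whose carbonyl oxygen is O4. The other molecule is an alkene with its double bond between C7 and C8, and as drawn the amino and hydroxyl groups stand trans across it. Two bonds form, each joining one molecule to the other. C5-C8 forms between the carbonyl carbon and the alkene carbon bearing the hydroxyl group, and O4-C7 forms between the carbonyl oxygen and the alkene carbon bearing the amino group. In the same step C5-O4 drops to a single bond and C8-C7 drops to a single bond. The product is an oxetane, a saturated ring of four atoms in the order C5, O4, C7, C8. O4 now stands between the two amino-bearing carbons, C5 and C7, and C8, with its hydroxyl group, is bonded to both of them. The drawing of the product fixes the configuration at C5 and C7; with these two alike, C8 is not a stereocentre.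

Geometries from B3LYP-D3(BJ)/def2-SVP; on them electronic energies in the gas phase, barriers from the separated molecules. At B3LYP-D3(BJ)/def2-SVP this step's barrier is 44.2 kcal/mol, at ωB97M-V/def2-TZVP 45.3 kcal/mol: a move by +1.1 kcal/mol. For that change the class's median is +1.0 kcal/mol over 193 steps computed alike; eight of ten lie between -0.5 kcal/mol and +3.1 kcal/mol; this step lies inside that span. A median move of +1.0 kcal/mol is less than the scatter around it: the allowance counts for more than the median; take the barrier at B3LYP-D3(BJ)/def2-SVP of a next step computed alike and add the median of its class; the barrier at ωB97M-V/def2-TZVP should lie within 2.1 kcal/mol of that: in the class itself that held for eight of ten or more of the steps. Left as it stands, this step's 44.2 kcal/mol at B3LYP-D3(BJ)/def2-SVP lies 1.1 kcal/mol from its barrier at ωB97M-V/def2-TZVP; the class's median added gives a sum of 45.2 kcal/mol, 0.1 kcal/mol away: within the allowance. The 193 steps counted include this step.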